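On the azide `N#CC[N:1]=[N+:9]=[N-:2]`, a methylene carbon carries the cyano group and links it to N1, the substituted end of the nitrogen chain N1, N9, N2. N9, the central nitrogen, bears a formal positive charge. N2, the terminal nitrogen, bears a formal negative charge and has no substituent. On the alkene `CC(=O)N[C:8](C)=[CH2:6]`, the double bond runs between C6 and C8. C6 is a methylene end with two hydrogens and no other group. C8 carries two groups: a methyl group and the nitrogen of an acetamido group. That nitrogen keeps its hydrogen and is bonded to the carbonyl carbon of the acetyl unit.

The reaction is drawn as a single step, `N#CC[N:1]=[N+:9]=[N-:2].CC(=O)N[C:8](C)=[CH2:6]>>CC(=O)N[C@@:8]1(C)[N:2]=[N:9][N:1](CC#N)[CH2:6]1`. Two bonds form in it: N1-C6 joins the substituted azide nitrogen to the methylene end of the alkene, and N2-C8 joins the terminal azide nitrogen to the substituted alkene carbon. In the same step, C6-C8 drops to a single bond, and N1-N9 drops to a single bond. The product draws a double bond between N2 and N9 and has no formal charges.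

The product `CC(=O)N[C@:8]1(C)[CH2:6][N:1](CC#N)[N:9]=[N:2]1` is a triazoline, and it holds a five-membered ring. Going round that ring, one passes C8, N2, N9, N1 and C6. The cyanomethyl group ends up on N1, which is now bonded to N9, to C6 and to this group's methylene carbon. C6 is a ring methylene between N1 and C8, still with its two hydrogens. The methyl and acetamido groups both stay on C8, which now has four different neighbours: the methyl carbon, the amide nitrogen, N2 and C6. C8 is thus a stereocentre in the product, and the structure is drawn with one configuration at it.

A card of this reaction's class is counted over 46 reactions that we have computed ourselves, each with a path that joins its two ends; each is, as drawn, a 1,3-dipolar cycloaddition of an azide to an alkene; all of them are computed here along the path that bonds the substituted carbon of the alkene to the terminal nitrogen of the azide, and pair an azide with a 1,1-disubstituted alkene. At ωB97M-V/def2-TZVP//B3LYP-D3(BJ)/def2-SVP in the gas phase, all energies are electronic; a barrier counts from the separated molecules. Eight of ten barriers of the card lie between 15.7 kcal/mol and 22.0 kcal/mol; the median is 19.2 kcal/mol. How far such an estimate carries, the members show: left out in turn and given the median of the others, they are missed by 2.5 kcal/mol on the mean; for 33% of them the estimate lies within two kcal/mol. For this reaction the estimate, the median of the other members, is 19.2 kcal/mol. The barrier from the calculation itself is 17.4 kcal/mol. This barrier lies inside the span in which eight of ten of the card's barriers lie. The estimate came out 1.8 kcal/mol too high, a miss smaller than the card's mean error of 2.5 kcal/mol. At the saddle point, for N1-C6 eight of ten of the card's reactions have 2.02 Å to 2.18 Å, the card estimates 2.14 Å, and the calculation gives 2.10 Å; for N2-C8 eight of ten of the card's reactions have 2.14 Å to 2.28 Å, the card estimates 2.18 Å, and the calculation gives 2.21 Å. The saddle point is early, judged by how far the bond changes have come.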